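`COC/[C:6](=[N:8]\C)[O:1][C:5](C)=O`

A: The forecaster thought of N8 in `COC/[C:6](=[N:8]\C)[O:1][C:5](C)=O>>COC[C:6]([N:8](C)[C:5](C)=O)=[O:1]` as a nucleophile poised across C6 from the acetyl carbon C5. As drawn, from left to right, this step is a Mumm rearrangement.

B: What can be read off the drawing alone?

A: O1 links C6 to the acetyl carbon C5, C6 carries the methoxymethyl group, and N8 carries a methyl group. N8-C5 forms and O1-C5 breaks. C6-N8 drops to a single bond and C6-O1 rises to a double bond.

B: What shape did the forecaster give that motion?

A: The forecaster pictured a cyclic transition state running through N8, C6, O1 and C5. It assumed that these atoms would lie nearly planar, with angles well below ideal.

B: And what height of climb did that suggest?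

A: The forecaster reasoned that a lone molecule with no solvent or second molecule to assist would have to pay for that geometry. It expected the stability of the product to leave that cost in place.

B: What about the two bonds at the saddle point?

A: The forecaster expected N8-C5 to be partly formed and O1-C5 to be stretched, with the forming bond slightly longer than the breaking one.

B: Would the stability of the product pull the saddle point toward the reactant?

A: The forecaster allowed for that pull in energy but reasoned that the geometry would decide the position. It argued that both bonds would be forced to develop nearly equally. The forecaster concluded that the transition state would be central.

B: Now the calculation. What connects the two ends?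

A: The optimised saddle point has a single imaginary frequency of 365i cm-1.

B: Take the forming bond.

A: The path ends with an N8-C5 distance of 1.43 Å at the product end of the path, and the saddle point has an N8-C5 distance of 1.91 Å at the transition state. The forecast of 1.92 Å for N8-C5 is 0.01 Å longer than the calculated value and counts as a hit.

B: And the breaking bond?

A: The path opens with an O1-C5 distance of 1.39 Å at the reactant end of the path, and the saddle point has an O1-C5 distance of 1.75 Å at the transition state. The forecast of 1.80 Å for O1-C5 is 0.05 Å longer than the calculated value and counts as a hit.

B: How high is the barrier?

A: The convention comes first: energies are given in electronic energy at ωB97M-V/def2-TZVP//B3LYP-D3(BJ)/def2-SVP in the gas phase, unless something else is named, and a barrier is counted from the reactant at its lowest located minimum. Over the methods tried, with the saddle point and the minima on both sides kept as optimised at B3LYP-D3(BJ)/def2-SVP, the barrier in electronic energy above the reactant at its lowest located minimum in the gas phase comes to 18.4 kcal/mol at B3LYP-D3(BJ)/def2-SVP, 18.1 kcal/mol at B3LYP-D3(BJ)/def2-TZVP, 17.5 kcal/mol at PBE0-D3(BJ)/def2-TZVP, 19.8 kcal/mol at ωB97X-D/6-311+G(d,p) and 20.5 kcal/mol at ωB97M-V/def2-TZVP. The blind forecast of 31.0 kcal/mol for the barrier in electronic energy above the reactant at its lowest located minimum at ωB97M-V/def2-TZVP//B3LYP-D3(BJ)/def2-SVP in the gas phase lies 10.5 kcal/mol over the calculated value.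

B: What separates the two ends of the step?

A: The calculation places a reaction energy in electronic energy between the separate, relaxed molecules of the two sides at ωB97M-V/def2-TZVP//B3LYP-D3(BJ)/def2-SVP in the gas phase that comes to -16.3 kcal/mol between them.

B: Back to the saddle point, then. What is the bonding like there?

A: Two terms need fixing for this: by bond order is meant the Wiberg bond order in the IAO basis, by charge the IAO charge, at B3LYP-D3(BJ)/def2-SVP. The saddle point shows a bond order of 0.42 for N8-C5 at the transition state and a bond order of 0.48 for O1-C5. Around C6, the computed structure has a bond order of 1.28 for C6-O1 and a bond order of 1.58 for C6-N8.

B: And the charges on the atoms involved, set side by side along the path?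

A: For the oxygen, O1 with a charge of -0.33 e at the reactant end of the path stands beside O1 with a charge of -0.44 e at the transition state. For the nitrogen, N8 with a charge of -0.32 e at the reactant end of the path stands beside N8 with a charge of -0.28 e at the transition state. For the acetyl carbon, C5 with a charge of 0.53 e at the reactant end of the path stands beside C5 with a charge of 0.50 e at the transition state.

B: How far have the two bonds come?

A: N8-C5 has made 39% of its change in bond order, and O1-C5 has made 51% of its change in bond order. The two forming and breaking bonds have made 45% of their change in bond order on average, and the calculation has a synchronicity of 0.86 at the transition state.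

B: And the motion along the reaction coordinate at that point?

A: N8-C5 makes up 43% of the stretching of the two forming and breaking bonds in the imaginary mode, and O1-C5 makes up 57% of the stretching of the two forming and breaking bonds in the imaginary mode.

B: That leaves the place of the saddle point on the path.

A: As for its position, the blind forecast that the transition state would be central holds: the transition state is central.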